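`C[Si](C)(C)O/[CH:3]=[CH:8]/[CH2:9][SiH3:4]>>C[Si](C)(C)O[C@H:3]([CH:8]=[CH2:9])[SiH3:4]`

`FC(F)(F)c1ccc(/[CH:3]=[CH:8]/[CH2:9][SiH3:4])cc1>>FC(F)(F)c1ccc([C@@H:3]([CH:8]=[CH2:9])[SiH3:4])cc1`

The two reactions drawn here belong to one class: read from left to right, each is a 1,3-silyl shift of an allylsilane.

What stays the same in the trimethylsiloxy member and the 4-(trifluoromethyl)phenyl member is the reacting chain of three carbons. C3 and C8 each carry one hydrogen and are joined by a double bond, drawn trans, and C9 is a methylene carbon bearing a silyl group through Si4, a silicon with three hydrogens. In both reactions the Si4-C3 bond forms and the Si4-C9 bond breaks. C8-C3 drops to a single bond, and C9-C8 rises to a double bond.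

The one group that is changed sits directly on C3, an atom that gains a bond to silicon. In the trimethylsiloxy member it is a trimethylsiloxy group, attached to C3 through its oxygen. In the 4-(trifluoromethyl)phenyl member it is a benzene ring, attached to C3 through a ring carbon and carrying the trifluoromethyl group at the para position.

Each product has a terminal double bond between C8 and C9. Its C3 bears four different substituents: a hydrogen, the silyl group, the vinyl unit and the changed group. Each product is drawn with one configuration at that carbon.

The kind of energy and the level stay the same throughout: electronic energy, at B3LYP-D3(BJ)/def2-SVP; which barrier is the lower is said only for gaps over 1.0 kcal/mol; a barrier means, for both members, the height above the reactant at its lowest located minimum; both media are asked on one set of geometries, optimised in the gas phase.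

The trimethylsiloxy member comes to a barrier of 55.5 kcal/mol in the gas phase, the 4-(trifluoromethyl)phenyl member to one of 47.5 kcal/mol: the 4-(trifluoromethyl)phenyl member has the lower one, by 8.0 kcal/mol.

The barriers in a conductor-like polarizable continuum model of toluene are 55.0 kcal/mol for the trimethylsiloxy member and 46.9 kcal/mol for the 4-(trifluoromethyl)phenyl member: the 4-(trifluoromethyl)phenyl member has the lower one, by 8.1 kcal/mol.

The change from the gas phase to the conductor-like model of toluene moves the trimethylsiloxy member's barrier by -0.5 kcal/mol and the 4-(trifluoromethyl)phenyl member's by -0.6 kcal/mol; the gap between the two, counted as the 4-(trifluoromethyl)phenyl member's barrier less the trimethylsiloxy member's, changes from -8.0 kcal/mol to -8.1 kcal/mol, by 0.1 kcal/mol.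

Among 245 counted pairs that 186 reactions of the class form, the median size of a barrier's move is 0.6 kcal/mol, that of a gap's move 0.2 kcal/mol; 0.5 kcal/mol or less holds for eight of ten gaps; counted over the 158 pairs whose gap is called in the gas phase: the same order in the conductor-like model of toluene in 154, the other order in none, too close to call in 4; this pair is one of those counted.

For a further pair of this class, the gap in the gas phase stands for the gap in the conductor-like model of toluene, give or take 0.5 kcal/mol in eight cases of ten; a barrier by itself moves by 0.6 kcal/mol in the median, at least twice as far as a gap (0.2 kcal/mol); these numbers leave aside how near the continuum model comes to the truth.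

This pair's own move of the gap, 0.1 kcal/mol, lies within the 0.5 kcal/mol of eight in ten; and the order stands: the lower barrier is the 4-(trifluoromethyl)phenyl member's in the gas phase and in the conductor-like model of toluene.

How often such an estimate holds was counted on some computed cases of the class; for further cases it may hold less often.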